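The question is what barrier each of the four paths that join the diene `FC(F)(F)/[CH:8]=[CH:7]/[CH:6]=[CH2:5]` and the alkene `N#CCOC(=O)[CH:4]=[CH2:1]` shows, and how their transition states differ.

All four paths share one plan. The diene carbons C5 and C8 each take a new bond to one carbon of the alkene pair C1 and C4, and a ring of six carbons closes. In that ring C6-C7 rises to a double bond, while C5-C6, C7-C8 and C4-C1 each drop to a single bond. C8 carries the trifluoromethyl group and C4 carries the ester group, and both groups stay on the ring. At every transition state the reacting atoms form a ring of six atoms, and each of the four is s-cis, with the oxygen of the non-reacting carbonyl group on the same side of its bond to C4 as the double bond between C4 and C1.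

The fork lies in which end meets which. On the meta paths, as in `FC(F)(F)/[CH:8]=[CH:7]/[CH:6]=[CH2:5].N#CCOC(=O)[CH:4]=[CH2:1]>>N#CCOC(=O)[C@H:4]1[CH2:5][CH:6]=[CH:7][C@@H:8](C(F)(F)F)[CH2:1]1`, C5-C4 and C8-C1 form. C1 then stands between the two carbons that bear groups. On the ortho paths, as in `FC(F)(F)/[CH:8]=[CH:7]/[CH:6]=[CH2:5].N#CCOC(=O)[CH:4]=[CH2:1]>>N#CCOC(=O)[C@@H:4]1[C@@H:8](C(F)(F)F)[CH:7]=[CH:6][CH2:5][CH2:1]1`, C5-C1 and C8-C4 form, and C8 and C4 are neighbours in the ring. Each connection comes in an endo and an exo form, which gives the four names: endo meta, exo ortho, endo ortho and exo meta.

For the progress of the new bonds, by bond order is meant the Wiberg bond order in the IAO basis, at B3LYP-D3(BJ)/def2-SVP. Three things are open. How far have the new bonds come at each transition state? How high is each barrier? Does one path stand apart from its rivals? For the heights, the level here is ωB97M-V/def2-TZVP//B3LYP-D3(BJ)/def2-SVP in the gas phase and the kind of energy electronic energy, save where another is named; a barrier is measured from the separated molecules.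

Start with the endo meta path. Its transition state has lengths of 2.43 Å for C5-C4 and 2.12 Å for C8-C1 at the transition state of the endo meta path, and on average the two forming bonds stand at 35% of their change in bond order. This route comes to a barrier of 14.4 kcal/mol in electronic energy above the separated molecules at ωB97M-V/def2-TZVP//B3LYP-D3(BJ)/def2-SVP in the gas phase on the endo meta path.

Turn to the exo ortho path, where the other pair of bonds is forming. Here C5-C1 at the transition state of the exo ortho path, 2.09 Å, is shorter than C8-C4, 2.48 Å, and on average the two forming bonds stand at 35% of their change in bond order at the transition state of the exo ortho path. The calculation assigns this route a barrier of 16.9 kcal/mol in electronic energy above the separated molecules at ωB97M-V/def2-TZVP//B3LYP-D3(BJ)/def2-SVP in the gas phase on the exo ortho path.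

The endo ortho path makes the same two bonds. Its saddle point has lengths of 2.08 Å for C5-C1 and 2.46 Å for C8-C4 at the transition state of the endo ortho path, and on average the two forming bonds stand at 35% of their change in bond order. This path shows a barrier of 15.4 kcal/mol in electronic energy above the separated molecules at ωB97M-V/def2-TZVP//B3LYP-D3(BJ)/def2-SVP in the gas phase on the endo ortho path.

The exo meta path returns to the pair of the first path. Here C8-C1 at the transition state of the exo meta path, 2.12 Å, is shorter than C5-C4, 2.44 Å, and on average the two forming bonds stand at 35% of their change in bond order at the transition state of the exo meta path. This path has a barrier of 16.0 kcal/mol in electronic energy above the separated molecules at ωB97M-V/def2-TZVP//B3LYP-D3(BJ)/def2-SVP in the gas phase on the exo meta path.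

Now set the heights side by side, beginning with the two endo paths: the barrier in electronic energy above the separated molecules at ωB97M-V/def2-TZVP//B3LYP-D3(BJ)/def2-SVP in the gas phase of the endo ortho path and that of the endo meta path lie 1.0 kcal/mol apart, which counts as about the same. The endo meta path and the endo ortho path lie too close to name a winner. Beside the exo meta path, going from the exo meta path to the endo meta path lowers the barrier in electronic energy above the separated molecules at ωB97M-V/def2-TZVP//B3LYP-D3(BJ)/def2-SVP in the gas phase by 1.6 kcal/mol, from 16.0 kcal/mol to 14.4 kcal/mol. Beside the exo ortho path, going from the exo ortho path to the endo meta path lowers the barrier in electronic energy above the separated molecules at ωB97M-V/def2-TZVP//B3LYP-D3(BJ)/def2-SVP in the gas phase by 2.5 kcal/mol, from 16.9 kcal/mol to 14.4 kcal/mol. For the two exo paths, the barrier in electronic energy above the separated molecules at ωB97M-V/def2-TZVP//B3LYP-D3(BJ)/def2-SVP in the gas phase on the exo ortho path, 16.9 kcal/mol, and that on the exo meta path, 16.0 kcal/mol, are about the same. The series spans a range of 2.5 kcal/mol between the lowest and the highest value of the barrier in electronic energy above the separated molecules at ωB97M-V/def2-TZVP//B3LYP-D3(BJ)/def2-SVP in the gas phase in the series.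

What sets the transition states apart? Take the new bonds of each endo path in turn. At the transition state of the endo meta path, C8-C1 is further along than C5-C4. On the ortho connection, at the transition state of the endo ortho path, C8-C4 is less advanced than C5-C1.

How evenly do the two new bonds grow? The endo meta path shows a synchronicity of 0.77 at the transition state of the endo meta path, and the exo ortho path shows a synchronicity of 0.75 at the transition state of the exo ortho path. The endo ortho path shows a synchronicity of 0.74 at the transition state of the endo ortho path, and the exo meta path shows a synchronicity of 0.79 at the transition state of the exo meta path.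

Where along the way do these saddle points stand? In the calculation, the transition state is early in all four paths.

The ring products come at the end of each path: in rising order of the reaction energy in electronic energy between the separate, relaxed molecules of the two sides at ωB97M-V/def2-TZVP//B3LYP-D3(BJ)/def2-SVP in the gas phase: the exo meta path, -48.7 kcal/mol, and the endo meta path, -48.3 kcal/mol, and the exo ortho path, -48.2 kcal/mol, about the same; the endo ortho path, -46.5 kcal/mol.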